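A: In `[CH2:6]=[O+:2][O-:1].C[C:3](C1CC1)=[CH2:4]>>C[C@:3]1(C2CC2)[CH2:6][O:2][O:1][CH2:4]1`, which atoms carry which groups, and what changes between the two sides?

B: Look at the alkene side. C3 carries a methyl group and a cyclopropyl ring, and C4, at the other end of the double bond, is a methylene end with two hydrogens. As drawn, from left to right, this step is a 1,3-dipolar cycloaddition of a carbonyl oxide to an alkene. The alkene's partner is the carbonyl oxide, a chain of three heavy atoms: C6, a methylene end, is double-bonded to O2, which bears the positive charge, and O1 at the other end bears the negative charge. On the product side stands one neutral molecule with a five-membered ring. Going round it, one meets C3, C6, O2, O1 and C4. Two bonds are new: C6-C3 forms and O1-C4 forms. C6-O2 drops to a single bond, and C3-C4 drops to a single bond. C3 now has four carbon neighbours: the methyl carbon, a cyclopropyl carbon, C6 and C4. All energies are electronic energies in the gas phase; the geometries come from B3LYP-D3(BJ)/def2-SVP and stay the same at both levels; a reaction energy is the difference between the separate, relaxed molecules of the two sides. For this step the calculation gives a reaction energy of -64.8 kcal/mol at B3LYP-D3(BJ)/def2-SVP and of -68.6 kcal/mol at ωB97M-V/def2-TZVP: a shift of -3.8 kcal/mol. Over 241 counted steps of this class, the median shift is -4.2 kcal/mol, with eight of ten between -5.1 kcal/mol and -3.0 kcal/mol; this step, one of those counted, lies inside that span. On a further step of the class, the estimate of the reaction energy at ωB97M-V/def2-TZVP is the value at B3LYP-D3(BJ)/def2-SVP less 4.2 kcal/mol, give or take 1.2 kcal/mol, that span's farthest reach from its median; what the margin covers is the shift's spread among the counted steps, not the error of either level. Worked on this step, -64.8 kcal/mol less 4.2 kcal/mol makes -69.0 kcal/mol; at ωB97M-V/def2-TZVP the calculation gives -68.6 kcal/mol; the two values lie 0.4 kcal/mol apart, inside the margin.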